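The bonds to be made and broken stand in the drawn reaction `CC(C)[C:7](C(C)C)=[CH:8][CH2:4][N:9]=[N+:1]=[N-:3]>>CC(C)[C:7](C(C)C)([CH:8]=[CH2:4])[N:3]=[N+:1]=[N-:9]`: N3-C7 forms and N9-C4 breaks. The step drawn here, read from left to right, is a [3,3]-sigmatropic shift of an allylic azide (Winstein rearrangement).

In the reactant, the azide group is attached through N9 to the methylene carbon C4. C4 is bonded in turn to C8, which carries one hydrogen and is joined by a double bond to C7. C7 bears two isopropyl groups and no hydrogen. The alkene of the reactant is therefore trisubstituted, and the carbon that will receive the azide group is the one with both branched groups on it. Within the azide group, N1 is the central nitrogen and carries the formal plus charge, while the terminal nitrogen N3 carries the formal minus charge.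

Read as a chain, the reacting atoms run C7, C8, C4, N9, N1, N3. The bond that forms joins the two ends of this chain, and the bond that breaks lies at its middle. Each of these two bonds has a nitrogen at one end and a carbon at the other.

In the product, the azide group is attached through N3 to C7. C7 now has four single bonds: to the two isopropyl groups, to C8 and to N3. It is a tertiary carbon bearing the azide group. C8-C7 drops to a single bond, and C4-C8 rises to a double bond. C8 keeps its one hydrogen and C4 keeps its two, so C4 ends as the methylene end of a vinyl group on C7. The two isopropyl groups stay on C7 throughout.

The azide group is turned end for end with respect to the carbon skeleton. N9 is now its terminal nitrogen and carries the formal minus charge, and N1 remains the central nitrogen with the formal plus charge. N9-N1 and N1-N3 are drawn double on both sides of the reaction. Reactant and product are isomers, and both are neutral.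

Counted from the minimum at the reactant end of the path, the energies are electronic, at B3LYP-D3(BJ)/def2-SVP in the gas phase; how far a bond has come is measured by the share made of its change in Wiberg bond order from end to end of the path. This step's barrier is 21.4 kcal/mol and its reaction energy +3.4 kcal/mol. The saddle point in numbers: N3-C7 2.20 Å (bond order 0.30) and N9-C4 2.19 Å (bond order 0.31). The 72 steps of its class, computed alike, have a median of 52% for how far the two forming and breaking bonds have come at the saddle point, and eight of ten lie between 49% and 54%; here it is 50% on the mean: this step lies at the lower edge of that span, within a point of its end. These steps split at their median reaction energy, +3.5 kcal/mol: the less uphill half has its saddle points at a median of 50%, the other half at 54%: in this class the bonds have come less far at the saddle points of the less uphill steps; this step is of the less uphill half. Beside two other classes computed alike, from the most downhill on, each with its median reaction energy and the median of how far the bonds have come at its saddle points: a transfer of two hydrogens from a dihydroarene to an alkene, drawn as one step, 33 steps: -39.0 kcal/mol, 40%; a 1,3-dipolar cycloaddition of a nitrile sulfide to a carbonyl group, 66 steps: -23.5 kcal/mol, 32%; this step's class, 72 steps: +3.5 kcal/mol, 52%. In 0 of every 100 steps of this step's class the bond that stands in N3-C7's place is further along at the saddle point than the one in N9-C4's, in 90 the other way round; in 10 the two are level or no call can be made; in this step N9-C4 is the further along. Eight of ten or more of the steps of this step's class keep within 3 points of its median; allow for as much on a next step of the class; less far the less uphill that next step is. At the more reliable ωB97M-V/def2-TZVP the median reaction energy for the 1,3-dipolar cycloaddition of a nitrile sulfide to a carbonyl group would be about -36 kcal/mol in place of -23.5 kcal/mol.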